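Notes to self on one hydrogen swap. The forecaster saw the structures, the bonds that change, the level and the medium; it saw no number from the calculation.

The step as drawn: `CCC[CH2:4][OH:1].c1coc(C[CH:7]=[O:6])n1>>CCC[CH:4]=[O:1].c1coc(C[CH2:7][OH:6])n1`. The step drawn here, read from left to right, is an uncatalysed transfer of two hydrogens from an alcohol to a carbonyl group. Partner A is `CCC[CH2:4][OH:1]`, which bears O1, H4, C4 and H1, and partner B is `[O:6]=[CH:7]Cc1ncco1`, which bears O6 and C7.

Reading the drawing: in partner A, C4 carries O1 and H4, and H1 sits on O1. In partner B, C7 is the carbonyl carbon with O6 on it, and a methylene links C7 to a five-membered ring holding one oxygen and one nitrogen. H4 leaves C4 for C7, and H1 leaves O1 for O6. So two bonds form, H4-C7 and H1-O6, and two break, H4-C4 and O1-H1. On the drawing, C4-O1 rises to a double bond and C7-O6 drops to a single bond.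

The forecaster reasoned that an alcohol and an aldehyde going over into another aldehyde and another alcohol should change the energy very little. The forecaster concluded that the transition state should sit close to the midpoint. The forecaster argued that the cost should lie in the hydride transfer, since H4 would have to bridge two carbons in a bent arrangement with nothing to polarise the carbonyl. The forecaster inferred a barrier from that picture. The forecaster pictured H4 roughly halfway between C4 and C7 with H4-C7 stretched. The forecaster expected O1-H1 to be moderately elongated at that point.

Now the calculation, energies to begin with. Here the level is ωB97M-V/def2-TZVP//B3LYP-D3(BJ)/def2-SVP in the gas phase, energies are told in electronic energy and a barrier is measured from the separated molecules, save where something else is named. Overall the step comes with a reaction energy of -6.3 kcal/mol between the separate, relaxed molecules of the two sides, in electronic energy at ωB97M-V/def2-TZVP//B3LYP-D3(BJ)/def2-SVP in the gas phase. At this level, that is further downhill than the forecaster's guess of very little change in energy.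

What does it cost to bend the two molecules into the reacting shape, and what comes back from their contact? The 43.6 kcal/mol of electronic energy to distort partner A, the 15.7 kcal/mol of electronic energy to distort partner B and the electronic interaction energy of -43.0 kcal/mol between them add up to the barrier of 16.3 kcal/mol in electronic energy above the separated molecules at B3LYP-D3(BJ)/def2-SVP in the gas phase.

For the climb itself, the home value is a barrier of 24.7 kcal/mol above the separated molecules, in electronic energy at ωB97M-V/def2-TZVP//B3LYP-D3(BJ)/def2-SVP in the gas phase, and the blind forecast of 38.0 kcal/mol for the barrier in electronic energy above the separated molecules at ωB97M-V/def2-TZVP//B3LYP-D3(BJ)/def2-SVP in the gas phase turned out 13.3 kcal/mol too high.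

On to the geometry, taking the hydrogen between the carbons to begin with. The finished bond on the alcohol side of the products is H4-C7 measuring 1.11 Å at the product end of the path. The optimised transition state has H4-C7 measuring 1.33 Å at the transition state, and the forecast of 1.38 Å for H4-C7 turned out 0.05 Å too long, which counts as a hit. Across from it stands H4-C4 measuring 1.35 Å, and that bond starts out as H4-C4 measuring 1.11 Å at the reactant end of the path.

Then the hydrogen between the oxygens. The hydroxyl group of partner A starts with O1-H1 measuring 0.97 Å. The transition state has O1-H1 measuring 1.16 Å at the transition state, and the forecast of 1.18 Å for O1-H1 turned out 0.02 Å too long, which counts as a hit. Its counterpart on the other oxygen is H1-O6 measuring 1.23 Å, and the finished bond comes out as H1-O6 measuring 0.98 Å at the product end of the path.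

Next, the frontier orbitals of the separate partners. The gap from the HOMO of partner B to the LUMO of partner A at B3LYP-D3(BJ)/def2-SVP, 8.5 eV, is larger than the gap from the HOMO of partner A to the LUMO of partner B at B3LYP-D3(BJ)/def2-SVP, 6.3 eV.

Which way does charge go as the two meet? The bond orders are of Wiberg's kind, in the IAO basis and the charges are IAO charges, at B3LYP-D3(BJ)/def2-SVP. Partner A has given up 0.24 e of charge at the transition state, and partner B has taken up 0.24 e of charge at the transition state. The carbonyl carbon C7 starts with a charge of 0.29 e on C7 at the reactant end of the path and reaches a charge of 0.15 e on C7 at the transition state. The carbonyl oxygen O6 goes from a charge of -0.36 e on O6 at the reactant end of the path to a charge of -0.49 e on O6 at the transition state.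

Last question for these notes: how far have the bonds come at the top of the climb? The path has a single stage. The two bonds on H4 stand with H4-C7 with a bond order of 0.48 at the transition state and H4-C4 with a bond order of 0.44. The two bonds on H1 stand with H1-O6 with a bond order of 0.40 and O1-H1 with a bond order of 0.47. On average the four forming and breaking bonds stand at 49% of their change in bond order, and the step has a synchronicity of 0.96 at the transition state. The blind forecast that the transition state would be central holds: this is a central transition state.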